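The question: in the step `C[C:4](C)=[N:2][CH2:1]C>>C[C:4](C)=[NH+:2][CH-:1]C`, which bonds change, what does the barrier come to in two kinds of calculation, and what is to be allowed for on a next step of its class? The class of this step gathers steps that start from one molecule, drawn from two public data sets and recomputed alike, in each of which, as here, a hydrogen-nitrogen bond forms and a carbon-hydrogen bond breaks. Of a structure only the changing bonds, and which of them have an atom in common, decide on membership; 9 non-hydrogen atoms is the largest member's size.

In the reactant `C[CH2:1][N:2]=[C:4](C)C` an ethyl group sits on N2 through its methylene carbon C1, and two methyl groups sit on C4, the carbon at the other end of the double bond to N2. The molecule is an open-chain imine. Besides N2, C1 carries the methyl group of the ethyl chain, H1 and a further hydrogen. N2 and C4 carry no hydrogen in the reactant. In the step, H1 shifts from C1 to its neighbour N2: the C1-H1 bond breaks and the N2-H1 bond forms. At the saddle point C1, N2 and H1 make up a three-membered ring, and C4 lies outside it. The product `C[CH-:1][NH+:2]=[C:4](C)C` is drawn with a positive formal charge on N2, which now bears a hydrogen, and a negative formal charge on C1, which is left with one hydrogen and its methyl group.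

Barriers from the minimum at the reactant end of the path, in electronic energy, in the gas phase, on geometries optimised at B3LYP-D3(BJ)/def2-SVP. Between B3LYP-D3(BJ)/def2-SVP and ωB97M-V/def2-TZVP this step's barrier moves by +6.0 kcal/mol: from 68.9 kcal/mol to 74.9 kcal/mol. Among the 223 steps of its class computed alike the median move is -0.8 kcal/mol; between -2.2 kcal/mol and +1.9 kcal/mol lie eight of ten: this step lies over the upper end of that span. The class moves by -0.8 kcal/mol in the median, by less than its allowance; on a single step the median may help or not; what carries over to a next step computed alike is the barrier at B3LYP-D3(BJ)/def2-SVP plus the class's median, with an allowance of 2.7 kcal/mol, as an estimate of the barrier at ωB97M-V/def2-TZVP: it held in eight of ten or more of these steps. On this step itself the barrier at B3LYP-D3(BJ)/def2-SVP lies 6.0 kcal/mol from the one at ωB97M-V/def2-TZVP; the median added brings it to 68.1 kcal/mol, 6.8 kcal/mol away: outside the allowance; for this one step adding the median widens the miss. The 223 steps counted include this step.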